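`O=C1N[CH2:4][c:7]2c(nc(NN3CCOCC3)[n:1][c:5]2-[c:2]2[c:8]([Cl:3])ccc[cH:9]2)N1c1c(Cl)cccc1Cl`

We begin at the board with a pyrimidine fused to a cyclic urea ring. The urea nitrogen on the pyrimidine side carries a dichlorophenyl ring, a morpholine hangs from the pyrimidine through an amino nitrogen, and C5 of the pyrimidine carries a chlorophenyl ring through C2. We draw it out in full: `O=C1N[CH2:4][c:7]2c(nc(NN3CCOCC3)[n:1][c:5]2-[c:2]2[c:8]([Cl:3])ccc[cH:9]2)N1c1c(Cl)cccc1Cl` The moving part is C2-C5, the bond between the chlorophenyl ring and the pyrimidine. What happens here is a biaryl-type turn through the plane. Of the four atoms beside the axis, C9 bears a hydrogen, C8 bears a chlorine, N1 is bare and C7 belongs to a fused ring.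

Now we follow the forecaster's thinking, drawn from the picture and the motion alone. It takes the flat form with the chlorine of C8 beside N1 as the cheaper pairing, yet it charges a price for pressing that chlorine against the nitrogen lone pair, both in bulk and in charge. It then drives H9 into the methylene hydrogens beside C7 and prices that peri-like clash like an ortho-methyl biaryl, at about the same cost or a little above. It credits some relief: both rings splay their outer bonds in plane, the methylene puckers away, and the electron-poor pyrimidine regains some donation from the aryl ring. Adding these up, it settles on a moderate barrier, well under that of the opposite flat form, where chlorine meets the methylene. For the minimum it pictures a strong twist from crowding on both sides, stopping short of a right angle, with the open nitrogen side and surviving conjugation holding it there.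

Barriers are gas-phase electronic energies above the starting form; a free energy is named as such. OrbMol v2 mimics ωB97M-V/def2-TZVPD; it is a neural network potential and no DFT calculation; only one starting conformer was followed. The calculation returns a barrier of 14.6 kcal/mol in electronic energy, and beside it stands a barrier of 15.5 kcal/mol in free energy (298 K, Grimme's low modes). On the barrier the forecaster said 8.5 kcal/mol, which is 6.1 kcal/mol too low. We turn next to the shape of the path. The twist of one ring against the other goes from about 70° at the start to 5° at the saddle point and to about 70° at the end. On the twist at the start the forecaster said 60°, which is about 10° too narrow. At the saddle point C8 faces N1 and C9 faces C7. We write the contacts under the drawing. Cl3···N1 closes to 2.79 Å at the saddle point. H9···H4 closes to 1.81 Å at the saddle point. Then we look at the bonds and angles around the moving part. At the saddle point C2-C5 comes to 1.51 Å; it is 1.49 Å at the start and 1.49 Å at the end. The angle C9-C2-C5 reads 121° at the saddle point, against 119° at the start and 119° at the end. The torsion C8-C2-C5-C7 measures -175° at the saddle point. Last, we set the two ends of the path side by side. The two minima lie 0.0 kcal/mol apart in electronic energy, too little to call one the lower. In free energy the end lies at 0.0 kcal/mol against the start. The other way through the plane, with C8 facing C7, was not computed.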